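Student: When somebody quotes the barrier for `CCC(=O)[N-:1][N+:6](C)=[CH2:3].Cl[C:9]#[CH:5]>>CCC(=O)[N:1]1[N:6](C)[CH2:3][CH:5]=[C:9]1Cl`, which number is meant?

Tutor: Start with the drawn structures. In `[CH2:3]=[N+:6](C)[N-:1]C(=O)CC`, N1 carries the formal negative charge and sits next to the propanoyl carbonyl group. N6 carries the positive charge and a methyl group. C3 is a plain methylene end. In `[CH:5]#[C:9]Cl`, C9 bears the chlorine and C5 bears a hydrogen. C3-C5 forms and N1-C9 forms, so a five-membered ring closes, giving `CCC(=O)N1C(Cl)=CCN1C`.

A forecaster who saw only these structures reasoned that the carbonyl group would spread the charge on N1 and temper the dipole. It thought that the methylene end should be easy to reach. The forecaster judged the chloroalkyne to be only weakly activated, and it expected a cyclic array of six electrons to keep the climb moderate. For the reaction energy the forecaster reasoned that trading two pi bonds for two sigma bonds should release a great deal, with lost delocalisation expected to take some of it back.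

Now a convention is needed: energies are given in electronic energy at ωB97M-V/def2-TZVP//B3LYP-D3(BJ)/def2-SVP in the gas phase, unless something else is named, and a barrier is counted from the separated molecules. For the saddle point the calculation finds a barrier in electronic energy above the separated molecules at ωB97M-V/def2-TZVP//B3LYP-D3(BJ)/def2-SVP in the gas phase that comes to 10.5 kcal/mol. On the climb, the blind forecast of 14.0 kcal/mol for the barrier in electronic energy above the separated molecules at ωB97M-V/def2-TZVP//B3LYP-D3(BJ)/def2-SVP in the gas phase lies 3.5 kcal/mol over the calculated value. The product side comes with a reaction energy of -65.7 kcal/mol in electronic energy between the separate, relaxed molecules of the two sides at ωB97M-V/def2-TZVP//B3LYP-D3(BJ)/def2-SVP in the gas phase. The blind forecast of -46.0 kcal/mol for the reaction energy in electronic energy between the separate, relaxed molecules of the two sides at ωB97M-V/def2-TZVP//B3LYP-D3(BJ)/def2-SVP in the gas phase lies 19.7 kcal/mol over the calculated value.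

Next, walk through the kinds of energy. With the vibrational ground level included, going from electronic energy to electronic energy with zero-point energy at B3LYP-D3(BJ)/def2-SVP in the gas phase moves the barrier, counted from the separated molecules, by 1.0 kcal/mol, which counts as about the same. One step on, going from electronic energy to enthalpy at B3LYP-D3(BJ)/def2-SVP in the gas phase moves the barrier, counted from the separated molecules, by 0.3 kcal/mol, which counts as about the same. Then going from electronic energy to free energy (harmonic, 1 atm) at B3LYP-D3(BJ)/def2-SVP in the gas phase raises the barrier, counted from the separated molecules, by 13.1 kcal/mol, and the result is a barrier in free energy (harmonic, 1 atm) above the separated molecules at ωB97M-V/def2-TZVP//B3LYP-D3(BJ)/def2-SVP in the gas phase that comes to 23.7 kcal/mol. The treatment of low modes after Grimme places each vibration's entropy between that of a harmonic oscillator and that of a free rotor, closer to the rotor the softer the vibration, while zero-point energy and enthalpy stay harmonic. With it one obtains a barrier in free energy (low modes after Grimme, 1 atm) above the separated molecules at ωB97M-V/def2-TZVP//B3LYP-D3(BJ)/def2-SVP in the gas phase that comes to 23.5 kcal/mol. Changing the standard state as well yields a barrier in free energy (low modes after Grimme, 1 M) above the separated molecules at ωB97M-V/def2-TZVP//B3LYP-D3(BJ)/def2-SVP in the gas phase that comes to 21.6 kcal/mol.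

Last, the level of theory: with the saddle point and the minima on both sides kept as optimised at B3LYP-D3(BJ)/def2-SVP, the barrier in electronic energy above the separated molecules in the gas phase comes to 5.8 kcal/mol at B3LYP-D3(BJ)/def2-SVP, 5.2 kcal/mol at B3LYP-D3(BJ)/6-31G(d), 11.5 kcal/mol at M06-2X/def2-TZVP, 7.8 kcal/mol at PBE0-D3(BJ)/def2-TZVP and 10.5 kcal/mol at ωB97M-V/def2-TZVP. Against the geometry's own level, going from B3LYP-D3(BJ)/def2-SVP to B3LYP-D3(BJ)/6-31G(d)//B3LYP-D3(BJ)/def2-SVP, in electronic energy in the gas phase, moves the barrier, counted from the separated molecules, by 0.6 kcal/mol, which counts as about the same. In turn, going from B3LYP-D3(BJ)/def2-SVP to PBE0-D3(BJ)/def2-TZVP//B3LYP-D3(BJ)/def2-SVP, in electronic energy in the gas phase, raises the barrier, counted from the separated molecules, by 2.1 kcal/mol. Finally, going from B3LYP-D3(BJ)/def2-SVP to M06-2X/def2-TZVP//B3LYP-D3(BJ)/def2-SVP, in electronic energy in the gas phase, raises the barrier, counted from the separated molecules, by 5.8 kcal/mol.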